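In `C=[C:8]1[O:7][C:9](=O)[C@@:3]1(C)C(F)(F)F>>C=[C:8]=[O:7].C[C:3](C(F)(F)F)=[C:9]=O`, C3-C8 and C9-O7 have to break, and C3-C9 and O7-C8 each rise to a double bond. The step drawn here, read from left to right, is a [2+2] cycloreversion of a 4-alkylidene beta-lactone to two ketenes.

Reactant first: `C=[C:8]1[O:7][C:9](=O)[C@@:3]1(C)C(F)(F)F` is a four-membered ring of three carbons and one oxygen. Walking it, O7 sits between C8 and C9, and C3 closes the ring by joining C9 to C8. Both pairs that gain double-bond character are already joined here, so the product side has no pair of atoms that starts out unbonded. C9 is the lactone carbonyl carbon, with its carbonyl oxygen outside the ring. C8 carries an exocyclic methylene. C3 is the stereocentre as drawn and holds a methyl group and a trifluoromethyl group.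

Cutting the two ring bonds divides the ring across, with C8 and O7 in one fragment and C3 and C9 in the other. The first fragment is ketene itself, `C=[C:8]=[O:7]`, with C8 as the middle atom between the methylene end and O7. The second is `C[C:3](=[C:9]=O)C(F)(F)F`, with C9 as the middle atom between C3 and the carbonyl oxygen. C3 carries no stereo mark in this product.

The comparison is of electronic energies in the gas phase; both levels are run on one set of geometries, from B3LYP-D3(BJ)/def2-SVP; by reaction energy is meant the difference between the separate, relaxed molecules of the two sides. This step's reaction energy reads 23.2 kcal/mol at B3LYP/def2-SVP and 28.1 kcal/mol at B3LYP-D3(BJ)/def2-SVP; the shift is +4.9 kcal/mol. Over 54 counted steps of this class, the shift has a median of +3.9 kcal/mol, eight of ten from +3.2 kcal/mol to +5.5 kcal/mol; this step is among those counted and lies inside that span. With a further step of this class in hand, the reaction energy at B3LYP-D3(BJ)/def2-SVP is estimated as the one at B3LYP/def2-SVP plus 3.9 kcal/mol, with a margin of 1.6 kcal/mol, that span's farthest reach from its median; such a margin covers the move from one level to the other and says nothing of the error left at the second. Worked on this step, 23.2 kcal/mol plus 3.9 kcal/mol makes 27.1 kcal/mol; at B3LYP-D3(BJ)/def2-SVP the calculation gives 28.1 kcal/mol; the difference, 1.0 kcal/mol, is inside the margin.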